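The two reactions are `O=[C:9](O)[CH2:3][C:4](CO)=[O:1]>>O=[C:9](O)[O:1][C:4](CO)=[CH2:3]` and `O=[C:9](O)[CH2:3][C:4](C(O)O)=[O:1]>>O=[C:9](O)[O:1][C:4](C(O)O)=[CH2:3]`. In each reactant the methylene carbon C3 stands between the carboxyl carbon C9 and the ketone carbon C4, and C4 is doubly bonded to O1. Set beside the product, the reactant shows which bonds must change: C3-C9 breaks, C9-O1 forms, C3-C4 rises to a double bond and C4-O1 drops to a single bond. The four reacting atoms form a ring of four at the saddle point. The one change between the members sits on C4, an atom whose two reacting bonds alter in order while it keeps all its neighbours. In the hydroxymethyl member the carbon attached to C4 bears one hydroxyl group, as in `O=[C:9](O)[CH2:3][C:4](=[O:1])CO`; in the dihydroxymethyl member it bears two, as in `O=[C:9](O)[CH2:3][C:4](=[O:1])C(O)O`. The varied hydroxyl group is thus two bonds removed from C4 and three from O1 and C3.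

The forecaster pictured C9 at the saddle point as positively charged between C3 and O1, with negative charge expected to be spread over C3, C4 and O1. The forecaster reasoned that a carbon with two hydroxyl groups would pull electrons harder than a carbon with one, so that it should stabilise this negative charge better. The forecaster argued that a more negative O1 would also accept contacts from nearby hydroxyl hydrogens more readily, and that two hydroxyl groups would have more ways to offer them. Both effects were expected to be small and to point toward the dihydroxymethyl member.

Before any energy, the convention: the level is B3LYP-D3/TZVP in the gas phase and the energies are given in electronic energy, unless something else is named; a barrier is counted from the reactant as the data set optimised it on its own. The energies are the RGD1 data set's own, at B3LYP-D3/TZVP; the set assigned each saddle point to its reaction with a trained classifier and reports no path followed from any of them at a DFT level; bond orders and charges are ours, at B3LYP-D3(BJ)/def2-SVP on the data set's geometries. For the effect of the change on the barrier, the calculation gives that the barrier in electronic energy at B3LYP-D3/TZVP in the gas phase (above the reactant as the data set optimised it on its own) of the hydroxymethyl member and that of the dihydroxymethyl member lie 0.5 kcal/mol apart, which counts as about the same. On which member has the advantage: the blind forecast that the dihydroxymethyl member would have the lower barrier does not hold: the barrier in electronic energy at B3LYP-D3/TZVP in the gas phase (above the reactant as the data set optimised it on its own) for the dihydroxymethyl member, 68.5 kcal/mol, and that for the hydroxymethyl member, 69.0 kcal/mol, are about the same.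

The saddle points can then be set side by side, and for that bond orders are Wiberg bond orders in the IAO basis and charges are IAO charges, at B3LYP-D3(BJ)/def2-SVP on the data set's geometries. Among the reacting atoms, O1 is bonded to C4, the atom that bears the varied group. For its charge the calculation gives that the charge on O1 at the transition state of the dihydroxymethyl member, -0.37 e, is more negative than that at the transition state of the hydroxymethyl member, -0.34 e. On the remaining descriptors, the two members are about the same in the mean share of their change in bond order that the two forming and breaking bonds have made, the charge on C9, the charge on C3 and the synchronicity, all at the transition state. On the two bonds to C9: at the transition state of the hydroxymethyl member, C3-C9 and C9-O1 are about equally far along. On the position of the saddle point between the two sides, the transition state is central in both members. What remains is the energy of the enol carbonate product against its keto acid, where the calculation gives that the reaction energy in electronic energy at B3LYP-D3/TZVP in the gas phase (between the molecules of the two sides, each as the data set optimised it on its own) for the dihydroxymethyl member, 10.9 kcal/mol, is lower than that for the hydroxymethyl member, 13.9 kcal/mol.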